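What sits on the reacting atoms in `COC(=O)c1ccc([C:2]#[N+:9][CH-:3][C:1](OC)=[O:4])cc1>>COC(=O)c1ccc(-[c:2]2[o:4][c:1](OC)[cH:3][n:9]2)cc1`? C2 carries a benzene ring with an ester group at the para position, and it is triply bonded to N9, which bears the formal positive charge. N9 is joined to C3, which bears one hydrogen and the formal negative charge. C3 is joined to C1, and C1 carries a methoxy group and the double-bonded O4.

As drawn, from left to right, this step is a ring closure of a C-acyl nitrile ylide to an oxazole.

The product holds a five-membered ring. C2-O4 forms, and that new bond closes it.

What has to be known before anyone quotes a barrier for this? Which kind of energy is meant, and from which point is it counted? How high does each choice put one and the same saddle point?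

Unless the sentence names something else, read every energy as electronic energy at ωB97M-V/def2-TZVP on geometries from B3LYP-D3(BJ)/def2-SVP in the gas phase and every barrier as measured from the reactant at its lowest located minimum. This step faces a barrier that comes to 5.1 kcal/mol above the reactant at its lowest located minimum, in electronic energy at ωB97M-V/def2-TZVP//B3LYP-D3(BJ)/def2-SVP in the gas phase.

What does the zero-point energy do to that figure? With it included, the step has a barrier that comes to 5.1 kcal/mol above the reactant at its lowest located minimum, in electronic energy with zero-point energy at ωB97M-V/def2-TZVP//B3LYP-D3(BJ)/def2-SVP in the gas phase. Enthalpy is the next kind to ask about, and here the step shows a barrier that comes to 4.4 kcal/mol above the reactant at its lowest located minimum, in enthalpy at ωB97M-V/def2-TZVP//B3LYP-D3(BJ)/def2-SVP in the gas phase.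

The next kind is the one that enters the rate of a step: the gap between the saddle point and the reactant, with all thermal terms counted on each side. For this step the calculation arrives at a barrier that comes to 6.7 kcal/mol above the reactant at its lowest located minimum, in free energy (harmonic, 1 atm) at ωB97M-V/def2-TZVP//B3LYP-D3(BJ)/def2-SVP in the gas phase. At B3LYP-D3(BJ)/def2-SVP in the gas phase, free energy (harmonic, 1 atm) in place of electronic energy raises the barrier, counted from the reactant at its lowest located minimum, by 1.6 kcal/mol.

The low modes are the next thing to question. Their treatment gives a barrier that comes to 6.1 kcal/mol above the reactant at its lowest located minimum, in free energy (low modes after Grimme, 1 atm) at ωB97M-V/def2-TZVP//B3LYP-D3(BJ)/def2-SVP in the gas phase. At B3LYP-D3(BJ)/def2-SVP in the gas phase, free energy (low modes after Grimme, 1 atm) in place of electronic energy moves the barrier, counted from the reactant at its lowest located minimum, by 1.0 kcal/mol: the two values count as about the same.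

And the standard state? The harmonic treatment then gives a barrier that comes to 6.7 kcal/mol above the reactant at its lowest located minimum, in free energy (harmonic, 1 M) at ωB97M-V/def2-TZVP//B3LYP-D3(BJ)/def2-SVP in the gas phase. The treatment of the low modes gives a barrier that comes to 6.1 kcal/mol above the reactant at its lowest located minimum, in free energy (low modes after Grimme, 1 M) at ωB97M-V/def2-TZVP//B3LYP-D3(BJ)/def2-SVP in the gas phase.

From where is all this counted? The minimum at the reactant end of the path is a starting point of its own, and from it the step has a barrier that comes to 5.1 kcal/mol above the minimum at the reactant end of the path, in electronic energy at ωB97M-V/def2-TZVP//B3LYP-D3(BJ)/def2-SVP in the gas phase.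

Where does the step lead? The step ends with a -23.2 kcal/mol reaction energy between the minima at the two ends of the path, in electronic energy at B3LYP-D3(BJ)/def2-SVP in the gas phase. The calculation also finds a -30.5 kcal/mol reaction energy between the minima at the two ends of the path, in electronic energy at ωB97M-V/def2-TZVP//B3LYP-D3(BJ)/def2-SVP in the gas phase.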